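`COc1ccccc1[C:8]1=[C:3](C#N)[C@H:1]2O[C@@H:5]1[CH:7]=[CH:6]2>>COc1ccccc1[C:8]#[C:3]C#N.o1[cH:1][cH:6][cH:7][cH:5]1`

`CCOC(=O)[C:8]1=[C:3](C#N)[C@H:1]2O[C@@H:5]1[CH:7]=[CH:6]2>>CCOC(=O)[C:8]#[C:3]C#N.o1[cH:1][cH:6][cH:7][cH:5]1`

The two reactions shown share their class: either one, taken from left to right as drawn, is a retro-Diels-Alder loss of an alkyne from a 7-oxanorbornadiene to a furan.

Both the 2-methoxyphenyl member and the ethoxycarbonyl member are built on one bicyclic core. C1 and C5 are its bridgehead carbons, linked through the ring oxygen, through the two-carbon bridge C6-C7 and through the two-carbon bridge C8-C3, and C3 carries a cyano group in each member. The left-hand side of each reaction is this single bicyclic molecule, with one double bond between C6 and C7 and another between C8 and C3. The right-hand side is two separate molecules: furan, whose ring holds the oxygen with C1, C6, C7 and C5, and an alkyne built on C8 and C3. The bonds C1-C3 and C5-C8 are present on the left-hand side and gone on the right-hand side. C1-C6 rises to a double bond, and so does C7-C5. C6-C7 drops to a single bond. C8-C3 rises to a triple bond. The one group that is changed stands on C8: a 2-methoxyphenyl group, joined through a ring carbon, in the 2-methoxyphenyl member, and an ethoxycarbonyl group, joined through its carbonyl carbon, in the ethoxycarbonyl member. On both sides of each reaction the group is therefore on an atom whose bonds change: on the left-hand side on the bridge carbon C8, on the right-hand side on the alkyne carbon C8.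

Reactants and products keep the structures optimised at B3LYP-D3(BJ)/def2-SVP, where their harmonic frequencies are computed as well; a difference of 1.0 kcal/mol or less is too close to call; above that, the lower reaction energy is the more negative or less positive one; only the kind of energy changes; level and medium stay B3LYP-D3(BJ)/def2-SVP and the gas phase; one definition serves both members: right-hand side less left-hand side, taken between the separate, relaxed molecules of the two sides; the conditions behind a free energy are an ideal gas at 1 atm for each molecule, and 298.15 K; where one molecule becomes two, vibration is traded for the free motion of a further molecule, and the entropy so gained puts the reaction energy in free energy below the electronic one. Taken in electronic energy, the reaction energy is 13.8 kcal/mol in the 2-methoxyphenyl member's case and 19.7 kcal/mol in the ethoxycarbonyl member's: a difference of 5.9 kcal/mol, and the 2-methoxyphenyl member lies lower. For the reaction energy in free energy the calculation returns -2.8 kcal/mol for the 2-methoxyphenyl member and 3.7 kcal/mol for the ethoxycarbonyl member; the two differ by 6.5 kcal/mol, with the 2-methoxyphenyl member the lower. The ethoxycarbonyl member's reaction energy less the 2-methoxyphenyl member's equals the energy of an exchange on paper, in which the ethoxycarbonyl member's reaction runs forwards and the 2-methoxyphenyl member's backwards. On going from electronic energy to free energy the reaction energy of the 2-methoxyphenyl member shifts by -16.6 kcal/mol, the one of the ethoxycarbonyl member by -16.0 kcal/mol; the difference between the two changes by 0.6 kcal/mol, from +5.9 kcal/mol to +6.5 kcal/mol. The count for this class covers 202 pairs built from 157 reactions: 0.3 kcal/mol is the median size of a difference's change, 15.3 kcal/mol that of a reaction energy's shift; in eight pairs out of ten the change is 1.3 kcal/mol or less; ranking is possible in electronic energy for 108 pairs: in free energy the ranking comes out the same in 94, opposite in none, too close to call in 14; this pair is part of that count. Given a further pair from this class, no correction is applied: the difference in electronic energy is taken over in free energy, and eight times out of ten that misses by 1.3 kcal/mol or less; in 94 of the 108 ranked pairs the lower member stays the same; single reaction energies are shifted at least twice as much, 15.3 kcal/mol against 0.3 kcal/mol in the median; the 1.3 kcal/mol reflects how the differences scatter, not how accurate the harmonic treatment is. This pair: a change of 0.6 kcal/mol in the difference, within the 1.3 kcal/mol that covers eight pairs in ten; the 2-methoxyphenyl member stays the lower member, in electronic energy and in free energy.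

How often such an estimate holds was counted on some computed cases of the class; for further cases it may hold less often.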